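`CC(C)(C)[N:5]=[N+:2]=[N-:9].COC[CH:4]=[CH2:6]>>COC[C@H:4]1[N:9]=[N:2][N:5](C(C)(C)C)[CH2:6]1`

`c1ccc(C[N:5]=[N+:2]=[N-:9])cc1.COC[CH:4]=[CH2:6]>>COC[C@H:4]1[N:9]=[N:2][N:5](Cc2ccccc2)[CH2:6]1`

Taken from left to right as drawn, each of the two reactions is a 1,3-dipolar cycloaddition of an azide to an alkene.

The alkene on the left-hand side is the same in the tert-butyl member and in the benzyl member: a terminal alkene with its double bond between C4 and C6 and a methoxymethyl group on C4. Beside it on the left-hand side stands, in each reaction, an azide, an open chain of three nitrogen atoms, N5, N2 and N9, with a positive formal charge on N2 and a negative one on the terminal N9. The right-hand side of each reaction is a single molecule, a five-membered ring of N5, N2, N9, C4 and C6, with no formal charges. The description of the bonds serves for both members. Two bonds form, N5-C6 and N9-C4, and they close the ring. The C6-C4 double bond drops to a single bond, and the N5-N2 double bond drops to a single bond. No connection between two atoms is lost outright.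

The one group that is changed sits on N5, an atom whose bonds change, on the left-hand side and on the right-hand side alike. In the tert-butyl member, N5 carries a carbon bearing three methyl groups. In the benzyl member, N5 carries a methylene carbon bearing a phenyl ring, and that ring stands one atom further off from N5.

What is compared throughout is the electronic reaction energy at B3LYP-D3(BJ)/def2-SVP; structures are not part of the comparison: reactants and products are the gas-phase ones in both media; lower means further towards the negative; at 1.0 kcal/mol or less apart, two reaction energies are too close to call; one definition serves both members: right-hand side less left-hand side, taken between the separate, relaxed molecules of the two sides.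

In the gas phase, -28.3 kcal/mol is computed as the reaction energy of the tert-butyl member, -33.4 kcal/mol as that of the benzyl member, so that the benzyl member lies 5.1 kcal/mol lower.

In a conductor-like polarizable continuum model of acetonitrile the tert-butyl member shows a reaction energy of -29.1 kcal/mol, the benzyl member one of -34.2 kcal/mol; the benzyl member's reaction energy is the lower of the two, by 5.1 kcal/mol.

Subtracting the tert-butyl member's reaction energy from the benzyl member's gives the energy of a formal exchange: the benzyl member's reaction forwards, the tert-butyl member's backwards.

Putting the conductor-like model of acetonitrile in place of the gas phase shifts the tert-butyl member's reaction energy by -0.8 kcal/mol and the benzyl member's by -0.8 kcal/mol: the difference stays at -5.1 kcal/mol, the same to the tenth.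

Within the class (837 counted pairs from 758 reactions), by size, reaction energies shift by 1.0 kcal/mol in the median and differences change by 0.5 kcal/mol; eight in ten differences change by no more than 1.3 kcal/mol; a lower member is named in the gas phase in 574 pairs; in the conductor-like model of acetonitrile that member stays lower in 505, gives way in 8, and the call is too close in 61; this pair was itself counted for the class.

On a further pair from this class, estimate the difference in the conductor-like model of acetonitrile by the one in the gas phase; eight times out of ten the two lie within 1.3 kcal/mol; the lower member stays the lower in 505 of 574 pairs that can be ranked; single reaction energies are shifted at least twice as much, 1.0 kcal/mol against 0.5 kcal/mol in the median; agreement between the two settings is counted; the accuracy of the continuum model is a separate matter.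

In this pair the difference is the same to the tenth at both settings, within the rule's 1.3 kcal/mol; and the benzyl member keeps the lower reaction energy from the gas phase to the conductor-like model of acetonitrile.

How often such an estimate holds was counted on some computed cases of the class; for further cases it may hold less often.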